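In `Cl[C:3]1=[CH:4]CC[CH:5]=[CH:6]1.C[C:2]#[C:8]C#N>>C[C:2]1=[C:8](C#N)[C@H:4]2CC[C@@H:5]1[CH:6]=[C:3]2Cl` two bonds have to be made: C4-C8 and C5-C2. No bond is lost altogether. Within the ring, C4-C3 drops to a single bond and C6-C5 drops to a single bond, while C3-C6 rises to a double bond. C8-C2, triple in the reactant, is double in the product. C3 carries the chlorine on both sides, C8 the cyano group and C2 the methyl group. In the product C8 and C2 bridge C4 and C5.

The step drawn here, read from left to right, is a Diels-Alder reaction with an alkyne as the dienophile.

At the saddle point the reacting atoms form a ring of six atoms. This structure and the minima on both sides were optimised at B3LYP-D3(BJ)/def2-SVP, and every other level is a single point on them. How high is the barrier at the level of the geometry itself? What do the other levels give on those structures?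

The level is B3LYP-D3(BJ)/def2-SVP in the gas phase, the energies are given in electronic energy and a barrier is counted from the separated molecules, unless something else is named. The step faces a 16.9 kcal/mol barrier at B3LYP-D3(BJ)/def2-SVP in the gas phase, in electronic energy, above the separated molecules.

Now the single points. Take M06-2X/6-311+G(d,p) and then M06-2X/def2-TZVP, one basis set after the other. The first of this pair yields a 21.1 kcal/mol barrier at M06-2X/6-311+G(d,p)//B3LYP-D3(BJ)/def2-SVP in the gas phase, in electronic energy, above the separated molecules. The second supplies a 22.8 kcal/mol barrier at M06-2X/def2-TZVP//B3LYP-D3(BJ)/def2-SVP in the gas phase, in electronic energy, above the separated molecules. The next pair is PBE0-D3(BJ)/def2-SVP and PBE0-D3(BJ)/def2-TZVP. It opens with a 15.5 kcal/mol barrier at PBE0-D3(BJ)/def2-SVP//B3LYP-D3(BJ)/def2-SVP in the gas phase, in electronic energy, above the separated molecules. Its second member brings a 17.4 kcal/mol barrier at PBE0-D3(BJ)/def2-TZVP//B3LYP-D3(BJ)/def2-SVP in the gas phase, in electronic energy, above the separated molecules. The remaining level delivers a 22.5 kcal/mol barrier at ωB97M-V/def2-TZVP//B3LYP-D3(BJ)/def2-SVP in the gas phase, in electronic energy, above the separated molecules.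

What separates the two ends of the path? The step has a reaction energy of -51.2 kcal/mol at B3LYP-D3(BJ)/def2-SVP in the gas phase, in electronic energy, between the separate, relaxed molecules of the two sides. In the order used for the barriers, the single points start with a reaction energy of -50.8 kcal/mol at M06-2X/6-311+G(d,p)//B3LYP-D3(BJ)/def2-SVP in the gas phase, in electronic energy, between the separate, relaxed molecules of the two sides. Next comes a reaction energy of -48.5 kcal/mol at M06-2X/def2-TZVP//B3LYP-D3(BJ)/def2-SVP in the gas phase, in electronic energy, between the separate, relaxed molecules of the two sides. The third entry is a reaction energy of -61.5 kcal/mol at PBE0-D3(BJ)/def2-SVP//B3LYP-D3(BJ)/def2-SVP in the gas phase, in electronic energy, between the separate, relaxed molecules of the two sides. Then comes a reaction energy of -56.5 kcal/mol at PBE0-D3(BJ)/def2-TZVP//B3LYP-D3(BJ)/def2-SVP in the gas phase, in electronic energy, between the separate, relaxed molecules of the two sides. The series closes with a reaction energy of -53.2 kcal/mol at ωB97M-V/def2-TZVP//B3LYP-D3(BJ)/def2-SVP in the gas phase, in electronic energy, between the separate, relaxed molecules of the two sides.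

How far does each barrier stand from the value at the geometry's own level? Taking the levels in the same order, going from B3LYP-D3(BJ)/def2-SVP to M06-2X/6-311+G(d,p)//B3LYP-D3(BJ)/def2-SVP, in electronic energy in the gas phase, raises the barrier, counted from the separated molecules, by 4.2 kcal/mol. For the next single point, going from B3LYP-D3(BJ)/def2-SVP to M06-2X/def2-TZVP//B3LYP-D3(BJ)/def2-SVP, in electronic energy in the gas phase, raises the barrier, counted from the separated molecules, by 5.9 kcal/mol. In the following pair, going from B3LYP-D3(BJ)/def2-SVP to PBE0-D3(BJ)/def2-SVP//B3LYP-D3(BJ)/def2-SVP, in electronic energy in the gas phase, lowers the barrier, counted from the separated molecules, by 1.4 kcal/mol. For that pair's second member, going from B3LYP-D3(BJ)/def2-SVP to PBE0-D3(BJ)/def2-TZVP//B3LYP-D3(BJ)/def2-SVP, in electronic energy in the gas phase, moves the barrier, counted from the separated molecules, by 0.5 kcal/mol: the two values count as about the same. Finally, going from B3LYP-D3(BJ)/def2-SVP to ωB97M-V/def2-TZVP//B3LYP-D3(BJ)/def2-SVP, in electronic energy in the gas phase, raises the barrier, counted from the separated molecules, by 5.6 kcal/mol.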